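`COC(=O)[CH:5]=[N+:2]=[N-:3].CC[C:4]#[C:6]C>>CC[C:4]1=[C:6](C)[C@@H:5](C(=O)OC)[N:2]=[N:3]1`

`CC(=O)[CH:5]=[N+:2]=[N-:3].CC[C:4]#[C:6]C>>CC[C:4]1=[C:6](C)[C@H:5](C(C)=O)[N:2]=[N:3]1`

One class holds both reactions shown: taken from left to right as drawn, either one is a 1,3-dipolar cycloaddition of a diazo compound to an alkyne.

The single change between the two: the methoxycarbonyl member has a methoxycarbonyl group on C5 where the acetyl member has an acetyl group. Left-hand side, in each: a diazo compound, with C5 bearing that group and one hydrogen and joined to the chain N2, N3, plus the same alkyne, with an ethyl group on C4 and a methyl group on C6. Right-hand side, in each: one molecule, built on a five-membered ring of C5, N2, N3, C4 and C6. The ring has two new bonds: C5-C6 forms, and N3-C4 forms. So the two ends of the diazo chain are now tied to the two alkyne carbons. No drawn bond breaks outright. C5-N2 drops to a single bond. C6-C4, triple on the left, is a double bond in the ring. The formal charges on N2 and N3 are gone. The changed group sits directly on C5, an atom whose bonds change, on each side of each reaction; in the ring, C5 is the carbon joined to N2 and C6.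

Neither the level nor the medium changes: each number is a reaction energy at B3LYP-D3(BJ)/def2-SVP in the gas phase; lower means further towards the negative; at 1.0 kcal/mol or less apart, two reaction energies are too close to call; for both members the reaction energy is taken between the separate, relaxed molecules of the two sides, right-hand side less left-hand side; the structures of reactants and products were optimised once, at B3LYP-D3(BJ)/def2-SVP, and their harmonic frequencies come from that level too; the conditions behind a free energy are an ideal gas at 1 atm for each molecule, and 298.15 K; two molecules end as one in both reactions: translation and rotation are given up for vibration, a loss of entropy that the free energy counts and the electronic energy does not.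

Taken in electronic energy, the reaction energy is -45.6 kcal/mol in the methoxycarbonyl member's case and -46.6 kcal/mol in the acetyl member's: too close to call, the difference being 1.0 kcal/mol.

The methoxycarbonyl member has a reaction energy of -27.2 kcal/mol in free energy, the acetyl member one of -28.3 kcal/mol; the difference comes to 1.1 kcal/mol, and the lower value belongs to the acetyl member.

The difference, the acetyl member's reaction energy less the methoxycarbonyl member's, is what a formal exchange would cost or give: the acetyl member's reaction forwards together with the methoxycarbonyl member's backwards.

On going from electronic energy to free energy the reaction energy of the methoxycarbonyl member shifts by +18.4 kcal/mol, the one of the acetyl member by +18.3 kcal/mol; the difference between the two changes by 0.1 kcal/mol, from -1.0 kcal/mol to -1.1 kcal/mol.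

For 566 counted pairs from 491 reactions of the class, a pair's difference changes by a median of 0.6 kcal/mol, against 17.7 kcal/mol for a reaction energy alone, both as sizes; in eight pairs out of ten the change is 1.3 kcal/mol or less; ranking is possible in electronic energy for 448 pairs: in free energy the ranking comes out the same in 392, opposite in none, too close to call in 56; this pair is one of the pairs counted for the class.

On a further pair from this class, no correction is applied: the difference in electronic energy is taken over in free energy, and eight times out of ten that misses by 1.3 kcal/mol or less; the ranking is kept in 392 of 448 ranked pairs; single reaction energies are shifted at least twice as much, 17.7 kcal/mol against 0.6 kcal/mol in the median; the counts compare one setting with the other and give no verdict on the harmonic treatment.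

This pair: a change of 0.1 kcal/mol in the difference, within the 1.3 kcal/mol that covers eight pairs in ten; in electronic energy no lower member can be named, while in free energy the acetyl member lies lower.

How often such an estimate holds was counted on some computed cases of the class; for further cases it may hold less often.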